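`Brc1ccc([N+:1](=[CH2:3])[CH-:6]/[CH:8]=[CH:4]\[CH3:9])cc1`

H9-C3 has to form and H9-C9 has to break in `Brc1ccc([N+:1](=[CH2:3])[CH-:6]/[CH:8]=[CH:4]\[CH3:9])cc1>>Brc1ccc([N:1]([CH3:3])/[CH:6]=[CH:8]\[CH:4]=[CH2:9])cc1`. As drawn, from left to right, this step is a [1,6] shift of hydrogen from a methyl group, cis to the dipole on the far carbon of the vinyl group, to the methylene end of a vinyl azomethine ylide, giving an N-methyl-1-aminodiene. The reactant carries a formal plus charge on N1 and a formal minus charge on C6. N1 bears the para-bromophenyl ring, a double bond to the methylene carbon C3 and a single bond to C6. C6 carries one hydrogen and is joined by a single bond to C8. C8 and C4 share a double bond, and C4 bears the methyl carbon C9, which holds H9 and two further hydrogens. C3 and C9 are the two ends of the chain C3, N1, C6, C8, C4, C9. In the product `[CH2:9]=[CH:4]/[CH:8]=[CH:6]\[N:1]([CH3:3])c1ccc(Br)cc1`, C3 is a methyl carbon holding the former H9, C9 is a terminal methylene carbon, and N1 is neutral with three single bonds. N1-C3 drops to a single bond, and C4-C8 drops to a single bond. C8-C6 rises to a double bond, and C9-C4 rises to a double bond. Harmonic frequencies, geometries and energies all come from B3LYP-D3(BJ)/def2-SVP, gas phase; both barriers are heights above the reactant at its lowest located minimum; throughout this class one molecule passes through the saddle point. Zero-point energy is what a molecule's vibrations keep at absolute zero; a barrier takes in its change from starting point to saddle point. With zero-point energy the barrier of this step reads 3.8 kcal/mol, in electronic energy 5.2 kcal/mol: they differ by the correction, -1.4 kcal/mol. -1.6 kcal/mol is the median correction over 127 of the class's steps, and -2.1 kcal/mol to -1.2 kcal/mol holds four in five of them; the step told here lies inside that range. An estimate for a further step of the class: its electronic barrier with 1.6 kcal/mol taken off, give or take 0.5 kcal/mol; at least four counted steps in five bear that out. Here: 3.6 kcal/mol with the median correction, 3.8 kcal/mol by the calculation: 0.2 kcal/mol apart, inside the margin.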